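I start with what is drawn. The isobutyl member reacts as `CC(C)C[C:1]1=[CH:7][C@@H:9](C)[S:3](=O)(=O)[CH2:2]1>>CC(C)C[C:1](/[CH:7]=[CH:9]/C)=[CH2:2].O=[S:3]=O`. The trimethylsiloxy member reacts as `C[Si](C)(C)O[C:1]1=[CH:7][C@@H:9](C)[S:3](=O)(=O)[CH2:2]1>>C[Si](C)(C)O[C:1](/[CH:7]=[CH:9]/C)=[CH2:2].O=[S:3]=O`.

Each ring has five atoms. C9 carries a methyl group in both members, and S3 sits between C9 and C2. Two bonds must break, C9-S3 and C2-S3, and both belong to S3. Sulfur dioxide leaves and an open diene stays behind. In the drawing, C7-C1 drops to a single bond, while C9-C7 and C1-C2 each rise to a double bond.

The one change sits on C1. The isobutyl group joins C1 through a carbon, the trimethylsiloxy group through an oxygen. C1 is bonded to C2 and C7 on both sides of the arrow, so it loses no neighbour. It stands next to C2, an atom that loses its bond to S3. C7 stands between C1 and C9, the other atom that loses its bond to S3.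

That gives me my questions. How high is each barrier? How long is each carbon-sulfur bond at each transition state?

I begin with the energy. For this pair, the level is ωB97M-V/def2-TZVP//B3LYP-D3(BJ)/def2-SVP in the gas phase, the energies are given in electronic energy and a barrier is counted from the reactant at its lowest located minimum, unless something else is named. In the calculation, going from the trimethylsiloxy member to the isobutyl member raises the barrier in electronic energy above the reactant at its lowest located minimum at ωB97M-V/def2-TZVP//B3LYP-D3(BJ)/def2-SVP in the gas phase by 4.0 kcal/mol, from 29.4 kcal/mol to 33.4 kcal/mol.

Now the transition states. The bond beside the changed group is C2-S3, so I take it now. C2-S3 at the transition state of the trimethylsiloxy member, 2.05 Å, is shorter than that bond at the transition state of the isobutyl member, 2.15 Å.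

C9-S3 is the other breaking bond. C9-S3 at the transition state of the isobutyl member, 2.47 Å, is longer than that bond at the transition state of the trimethylsiloxy member, 2.43 Å.

Inside each member, I set the two distances side by side. C2-S3 at the transition state of the trimethylsiloxy member, 2.05 Å, is shorter than C9-S3, 2.43 Å. C2-S3 at the transition state of the isobutyl member, 2.15 Å, is shorter than C9-S3, 2.47 Å.

Distance is one measure and bond order is another. The bond orders are of Wiberg's kind, in the IAO basis, at B3LYP-D3(BJ)/def2-SVP. How far have the two bonds come between them? The mean share of their change in bond order that the two breaking bonds have made at the transition state of the trimethylsiloxy member, 47%, is smaller than that at the transition state of the isobutyl member, 54%.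

Which of the two is further along in each member? At the transition state of the trimethylsiloxy member, C2-S3 is less advanced than C9-S3. Turning to the other member, at the transition state of the isobutyl member, C2-S3 is less advanced than C9-S3.

How evenly do the two bonds change? The synchronicity at the transition state of the trimethylsiloxy member, 0.72, is smaller than that at the transition state of the isobutyl member, 0.81.

Where does each saddle point stand on its path? The transition state is central in both members.

I still need the end of the step, with the diene and sulfur dioxide apart. Computed for those separate products, the reaction energy in electronic energy between the separate, relaxed molecules of the two sides at ωB97M-V/def2-TZVP//B3LYP-D3(BJ)/def2-SVP in the gas phase for the isobutyl member, 19.1 kcal/mol, is higher than that for the trimethylsiloxy member, 16.6 kcal/mol.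

Does the C2-S3 distance at the transition state go along with the barrier in this pair?

In this pair the lower barrier in electronic energy above the reactant at its lowest located minimum at ωB97M-V/def2-TZVP//B3LYP-D3(BJ)/def2-SVP in the gas phase goes with the shorter C2-S3 distance at the transition state.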